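Read off the drawings first. Both molecules are six-membered lactones, `N#CC[C:2]1=[C:4](C(F)(F)F)[CH2:5][O:6][C:7](=O)[CH2:1]1` and `COC(=O)O[C:2]1=[C:4](C(F)(F)F)[CH2:5][O:6][C:7](=O)[CH2:1]1`. C2 and C4 share the ring double bond, and C4 carries a trifluoromethyl group in both. C1 is a methylene bonded to the carbonyl carbon C7, and C5 is a methylene bonded to O6. The one difference is the group on C2: cyanomethyl in one member, methoxycarbonyloxy in the other. C2 is itself a reacting atom, as the labelled reaction of the cyanomethyl member shows: `N#CC[C:2]1=[C:4](C(F)(F)F)[CH2:5][O:6][C:7](=O)[CH2:1]1>>N#CC[C:2]([C:4](C(F)(F)F)=[CH2:5])=[CH2:1].O=[C:7]=[O:6]`. To lose carbon dioxide, C1-C7 breaks and C5-O6 breaks. C1-C2 rises to a double bond, C4-C5 rises to a double bond, and C2-C4 drops to a single bond, while O6-C7 rises to a double bond in carbon dioxide.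

The forecaster pictured a transition state with partial charge separation. It expected carboxylate-like character on the departing fragment and positive character shared between C5 and C2. The forecaster reasoned that a group donating a lone pair into that cationic system should lower the barrier. The oxygen of the methoxycarbonyloxy group should feed electron density into C2, though its carbonate carbonyl would temper that. The cyanomethyl group would offer no lone pair to C2 and should be mildly withdrawing by induction. The forecaster expected the methoxycarbonyloxy member to have the lower barrier and guessed at the size of the gap.

Energies are given in electronic energy at ωB97M-V/def2-TZVP//B3LYP-D3(BJ)/def2-SVP in the gas phase, unless something else is named, and a barrier is counted from the reactant at its lowest located minimum. The blind forecast that the methoxycarbonyloxy member would have the lower barrier holds: the barrier in electronic energy above the reactant at its lowest located minimum at ωB97M-V/def2-TZVP//B3LYP-D3(BJ)/def2-SVP in the gas phase for the methoxycarbonyloxy member, 44.0 kcal/mol, is lower than that for the cyanomethyl member, 45.6 kcal/mol. As for the size, the blind forecast of 2.0 kcal/mol for the gap by which the methoxycarbonyloxy member would lie below the other, both barriers taken in electronic energy above the reactant at its lowest located minimum at ωB97M-V/def2-TZVP//B3LYP-D3(BJ)/def2-SVP in the gas phase, came out 0.4 kcal/mol too large, which counts as a hit. The barrier in electronic energy above the reactant at its lowest located minimum at ωB97M-V/def2-TZVP//B3LYP-D3(BJ)/def2-SVP in the gas phase of the methoxycarbonyloxy member lies 1.6 kcal/mol below that of the cyanomethyl member.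

Now the transition states. Charges are IAO charges and bond orders are Wiberg bond orders in the IAO basis, at B3LYP-D3(BJ)/def2-SVP. C1 is bonded directly to C2, the atom that carries the group. The bond to ask about then is C1-C7. Here C1-C7 has covered 42% of the way to its product bond order at the transition state of the cyanomethyl member, and C1-C7 has covered 37% of the way to its product bond order at the transition state of the methoxycarbonyloxy member. At the other side of the ring sits C5-O6. C5-O6 is further along than C1-C7 at the transition state of the cyanomethyl member, and at the transition state of the methoxycarbonyloxy member, C5-O6 is further along than C1-C7. Set side by side, the two members are about the same in the share of its change in bond order that C5-O6 has made, the charge on C5 and the charge on C7, all at the transition state.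

Charge on the atoms C1 and O6 comes next. The cyanomethyl member shows a charge of -0.32 e on C1 at the transition state of the cyanomethyl member and a charge of -0.41 e on O6. The methoxycarbonyloxy member shows a charge of -0.34 e on C1 at the transition state of the methoxycarbonyloxy member and a charge of -0.43 e on O6. On the position along the path, the transition state is central in both members.

At the end of the step stand the diene and carbon dioxide, and the reaction energy in electronic energy between the separate, relaxed molecules of the two sides at ωB97M-V/def2-TZVP//B3LYP-D3(BJ)/def2-SVP in the gas phase for the methoxycarbonyloxy member, 2.0 kcal/mol, is higher than that for the cyanomethyl member, 0.3 kcal/mol. The barriers also come from the method that made the geometries: the barrier in electronic energy above the reactant at its lowest located minimum at B3LYP-D3(BJ)/def2-SVP in the gas phase for the methoxycarbonyloxy member, 39.2 kcal/mol, is lower than that for the cyanomethyl member, 40.3 kcal/mol.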